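What is the barrier of the step below, where does it stand among steps of its class, and what does that say for a next step of the class?

In `[CH2:4]=[S+:6][O-:5].C[C:2](C)=[CH:1]C(=O)C(F)(F)F>>C[C:2]1(C)[O:5][S:6][CH2:4][C@H:1]1C(=O)C(F)(F)F`, C2 bears two methyl groups, and its doubly bonded neighbour C1 bears one hydrogen and a ketone carbonyl group whose carbon carries a trifluoromethyl group. As drawn, from left to right, this step is a 1,3-dipolar cycloaddition of a sulfine (a thiocarbonyl oxide) to an alkene.

The sulfine `[CH2:4]=[S+:6][O-:5]` is an open chain of three atoms: the methylene carbon C4 stands doubly bonded to S6, and S6 is singly bonded to O5. S6 carries the positive formal charge and O5 the negative one. The alkene `C[C:2](C)=[CH:1]C(=O)C(F)(F)F` offers the double bond C1-C2 as its reacting part, and C2 has no hydrogen on it. The methylene end C4 attaches to C1, the carbon next to the carbonyl group, and the oxygen end O5 attaches to C2, the carbon with the two methyl groups. Two bonds form, C4-C1 and O5-C2. C4-S6 drops to a single bond, and C1-C2 drops to a single bond. S6-O5 is drawn single on both sides. The carbonyl group and the trifluoromethyl group appear unaltered in the product. At the saddle point the reacting atoms form a ring of five atoms, and the shape is exo, with the ketone carbonyl group s-cis to the reacting double bond C1-C2. The product `C[C:2]1(C)[O:5][S:6][CH2:4][C@H:1]1C(=O)C(F)(F)F` has a new five-membered ring of C1, C2, O5, S6 and C4, and it is uncharged as drawn. In that ring C2 now bears oxygen beside its two methyl groups, C1 bears the methylene carbon beside its hydrogen and carbonyl group, and S6 stands between O5 and C4.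

Both barriers are electronic energies in the gas phase, counted from the separated molecules, on geometries from B3LYP-D3(BJ)/def2-SVP. 4.8 kcal/mol at B3LYP-D3(BJ)/def2-SVP, 13.8 kcal/mol at B3LYP-D3(BJ)/def2-TZVP: this step's barrier moves by +9.0 kcal/mol between the two. Its class, 423 steps computed alike, has a median of +9.3 kcal/mol for that change, with eight of ten from +7.8 kcal/mol to +11.0 kcal/mol: this step lies inside that span. Add the class's median to a barrier at B3LYP-D3(BJ)/def2-SVP: in eight of ten or more of these steps the sum lay within 1.7 kcal/mol of the barrier at B3LYP-D3(BJ)/def2-TZVP; on a next step of the class allow for as much. On this step itself 4.8 kcal/mol with the median added gives 14.1 kcal/mol, 0.3 kcal/mol from the 13.8 kcal/mol at B3LYP-D3(BJ)/def2-TZVP: within that allowance.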